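How high is the barrier for the loss of sulfur dioxide from `COC(=O)C[C:7]1=[C:3](C)[CH2:1][S:4](=O)(=O)[CH2:2]1`, and what does the transition state look like?

The forecaster saw the structures, the bonds that change, the level and the medium, and it saw no number of the calculation. The reactant is a five-membered ring that holds one sulfur atom with two oxygens on it. The sulfur, S4, is bonded to C1 and C2. C1 is joined to C3, which bears a methyl group. C2 is joined to C7, which bears a methylene carrying the ester group. C3 and C7 share the double bond of the ring. C1-S4 and C2-S4 break, and sulfur dioxide leaves. C1-C3 and C7-C2 each rise to a double bond, and C3-C7 drops to a single bond. The organic product is the diene `C=C(C)C(=C)CC(=O)OC`.

From these structures the forecaster reasoned that the ring would lose sulfur dioxide in one concerted event. It thought that neither substituent would help the transition state much, since neither was attached to a breaking bond. The ester group should be almost a spectator. The forecaster expected the methyl group and the ester-bearing methylene to be forced toward each other as the diene formed. That should add a small penalty and should put the barrier a little above that of a plain cyclic sulfone. The forecaster argued that the near symmetry of the two halves should give the two carbon-sulfur bonds almost equal lengths. Both bonds should be stretched well past their reactant values. The forecaster expected the bond to C1 to be marginally shorter than the bond to C2. The forecaster pictured both bonds as stretched part of the way to separation and the diene as partly formed, and it concluded that the transition state would be central.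

Now for the energy of the step. Barriers are counted from the reactant at its lowest located minimum; unless something else is named they are given in electronic energy, in the gas phase, at M06-2X/def2-TZVP//B3LYP-D3(BJ)/def2-SVP. The whole step carries a reaction energy of 17.1 kcal/mol in electronic energy between the separate, relaxed molecules of the two sides at M06-2X/def2-TZVP//B3LYP-D3(BJ)/def2-SVP in the gas phase. The climb to the saddle point comes out as a 30.9 kcal/mol barrier in electronic energy above the reactant at its lowest located minimum at M06-2X/def2-TZVP//B3LYP-D3(BJ)/def2-SVP in the gas phase. The blind forecast of 36.0 kcal/mol for the barrier in electronic energy above the reactant at its lowest located minimum at M06-2X/def2-TZVP//B3LYP-D3(BJ)/def2-SVP in the gas phase came out 5.1 kcal/mol too high.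

The saddle point has a single imaginary frequency of 309i cm-1, and along the path the bonds change in one stage. On the methyl side the calculation has C1-S4 measuring 1.84 Å at the reactant end of the path and then C1-S4 measuring 2.41 Å at the transition state. The forecast of 2.33 Å for C1-S4 came out 0.08 Å too short, which counts as a hit. On the ester side the optimised structures have C2-S4 measuring 1.83 Å at the reactant end of the path and then C2-S4 measuring 2.21 Å at the transition state. The forecast of 2.37 Å for C2-S4 came out 0.16 Å too long. The guess that the bond to C1 would be the shorter of the two did not hold.

The electronic picture of the saddle point comes next. The charges are IAO charges and the bond orders are of Wiberg's kind, in the IAO basis, at B3LYP-D3(BJ)/def2-SVP. The sulfur carries 1.92 e on S4 at the reactant end of the path and then 1.52 e on S4 at the transition state. The carbon on the methyl side has -0.44 e on C1 at the reactant end of the path and then -0.31 e on C1 at the transition state. The carbon on the ester side has -0.44 e on C2 at the reactant end of the path and then -0.34 e on C2 at the transition state.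

How far have the bonds come at the saddle point? The two carbon-sulfur bonds show a bond order of 0.30 for C1-S4 and a bond order of 0.40 for C2-S4. The three ring bonds between carbons show a bond order of 1.41 for C1-C3, a bond order of 1.34 for C7-C2 and a bond order of 1.41 for C3-C7. C1-S4 stands at 60% of its change in bond order, and C2-S4 stands at 49% of its change in bond order. The two breaking bonds have made 54% of their change in bond order on average. Of the stretching of the two breaking bonds in the imaginary mode, C1-S4 makes up 48%. The calculation also assigns a synchronicity of 0.89 at the transition state. The blind forecast that the transition state would be central holds: the saddle point is central.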